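Start with the drawing, and look at what sits on the reacting atoms: `CC[N+:3](=[CH2:7])[O-:5].CC[CH:9]=[C:1](C)C>>CC[N:3]1[CH2:7][C@H:9](CC)[C:1](C)(C)[O:5]1`. On the left you have the dipole `[CH2:7]=[N+:3]([O-:5])CC`. Its middle atom N3 carries an ethyl group and the positive formal charge, O5 carries the negative one, and C7 is a bare methylene end. Its partner is the alkene `CC[CH:9]=[C:1](C)C`, from the ethyl member of the series. C1 bears two methyl groups, and C9 bears one hydrogen and the group that varies. What must happen? Two bonds form, C7-C9 and O5-C1. As drawn, C7-N3 drops to a single bond, and C9-C1 drops to a single bond. The reacting atoms form a ring of five atoms at the transition state, and the product `CC[C@H:9]1[CH2:7][N:3](CC)[O:5][C:1]1(C)C` keeps them as a ring: N3, C7, C9, C1, O5.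

What changes from member to member? Only the group on C9, right next to the reacting double bond. The dipole stays the same in all four. The other three alkenes are `C[C:1](C)=[CH:9]C(F)(F)F` with a trifluoromethyl group, `C[C:1](C)=[CH:9]C(=O)C(F)(F)F` with a trifluoroacetyl group and `C[C:1](C)=[CH:9]CC#N` with a cyanomethyl group. You can sort them by the atom bonded to C9. In the ethyl and cyanomethyl members it is a methylene carbon, with a methyl group or a cyano group beyond it. In the trifluoromethyl and trifluoroacetyl members that atom carries no hydrogen: it has three fluorines in the one case, and a carbonyl oxygen and a trifluoromethyl group in the other.

What would you guess from these drawings? The forecaster reasoned that this dipole would react most readily with an alkene whose empty orbital is low in energy. Electron-withdrawing groups on C9 should lower the barrier, and alkyl groups should raise it. The trifluoroacetyl group should be the strongest acceptor of the four. The forecaster reasoned that its carbonyl would conjugate with the double bond and that its three fluorines would pull further. That member should have the lowest barrier. The trifluoromethyl group should withdraw only inductively, and that member should come second. The cyano group should pull weakly from one carbon away, and the cyanomethyl member should come third. The ethyl member should have the highest barrier, with nothing on C9 to assist.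

Now the calculation comes in, and what follows is electronic energy at ωB97M-V/def2-TZVP on geometries from B3LYP-D3(BJ)/def2-SVP in the gas phase, with each barrier counted from the separated molecules, wherever nothing else is named. How high are the barriers, then? The blind forecast that the barriers would rise in the order the trifluoroacetyl member, the trifluoromethyl member, the cyanomethyl member and the ethyl member holds: in rising order of the barrier in electronic energy above the separated molecules at ωB97M-V/def2-TZVP//B3LYP-D3(BJ)/def2-SVP in the gas phase: the trifluoroacetyl member, 2.9 kcal/mol; the trifluoromethyl member, 8.6 kcal/mol; the cyanomethyl member, 11.2 kcal/mol; the ethyl member, 13.4 kcal/mol. Spread out, that gives a range of 10.5 kcal/mol between the lowest and the highest value of the barrier in electronic energy above the separated molecules at ωB97M-V/def2-TZVP//B3LYP-D3(BJ)/def2-SVP in the gas phase in the series. Beside it stands a range of 8.9 kcal/mol between the lowest and the highest value of the barrier in electronic energy above the separated molecules at B3LYP-D3(BJ)/def2-SVP in the gas phase in the series.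

Now the reaction energies. In rising order of the reaction energy in electronic energy between the separate, relaxed molecules of the two sides at ωB97M-V/def2-TZVP//B3LYP-D3(BJ)/def2-SVP in the gas phase: the trifluoromethyl member, -37.5 kcal/mol, and the cyanomethyl member, -37.3 kcal/mol, about the same; the ethyl member, -35.3 kcal/mol; the trifluoroacetyl member, -32.6 kcal/mol.

Next look at the transition state. How long is C7-C9 there? In rising order of the length of C7-C9 at the transition state: the ethyl member, 2.14 Å, and the cyanomethyl member, 2.15 Å, about the same; the trifluoromethyl member, 2.19 Å; the trifluoroacetyl member, 2.33 Å. Among the four members, in every pair that differs in both, the lower barrier in electronic energy above the separated molecules at ωB97M-V/def2-TZVP//B3LYP-D3(BJ)/def2-SVP in the gas phase goes with the longer C7-C9 distance at the transition state; in one further pair the barrier differs though that distance does not. And the O5-C1 distance? In rising order of the length of O5-C1 at the transition state: the trifluoroacetyl member, 1.78 Å; the trifluoromethyl member, 2.08 Å; the cyanomethyl member, 2.13 Å; the ethyl member, 2.18 Å. Among the four members, the O5-C1 distance at the transition state grows with the barrier in electronic energy above the separated molecules at ωB97M-V/def2-TZVP//B3LYP-D3(BJ)/def2-SVP in the gas phase.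

Bond orders come next: by bond order is meant the Wiberg bond order in the IAO basis, at B3LYP-D3(BJ)/def2-SVP. How far has C7-C9 come at the transition state? In rising order of the share of its change in bond order that C7-C9 has made at the transition state: the trifluoroacetyl member, 29%; the trifluoromethyl member, 39%, and the cyanomethyl member, 42%, and the ethyl member, 42%, about the same. And O5-C1? In rising order of the share of its change in bond order that O5-C1 has made at the transition state: the ethyl member, 33%, and the cyanomethyl member, 36%, and the trifluoromethyl member, 38%, about the same; the trifluoroacetyl member, 60%.

Now compare the two new bonds within one member. At the transition state of the trifluoromethyl member, C7-C9 and O5-C1 are about equally far along, and at the transition state of the trifluoroacetyl member, O5-C1 is further along than C7-C9. Where on the path does each transition state lie? The transition state of the ethyl member is early, and the transition state of the cyanomethyl member is early. The transition state of the trifluoromethyl member is early, while the transition state of the trifluoroacetyl member is central.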